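The bonds to be made and broken stand in the reaction as drawn, `C[Si:3](C)(C)[N:8]1CC[C@H](C=O)[C:5]1=[O:4]>>C[Si:3](C)(C)[O:4][C:5]1=[N:8]CC[C@@H]1C=O`: Si3-O4 forms and Si3-N8 breaks. As drawn, from left to right, this step is a 1,3-shift of a silyl group from nitrogen to oxygen. The reactant is a five-membered ring: N8, two methylene carbons, the carbon that bears a formyl group, and C5. Outside the ring, N8 carries a trimethylsilyl group and C5 carries O4 as a double-bonded oxygen. The atoms N8, C5 and O4 form a chain in both structures, and silicon stands at one end of that chain in the reactant and at the other end in the product. The bonds of C5 are rearranged with it: N8-C5 rises to a double bond, and C5-O4 drops to a single bond. The five-membered ring remains in the product, and the formyl group and the three methyl groups on silicon have no bond made or broken as drawn.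

The saddle point between these two structures and the minima on both sides were optimised at B3LYP-D3(BJ)/def2-SVP in the gas phase; every other level below is a single point on those structures. How high is the barrier for carrying silicon from N8 to O4, and how far does that number differ from level to level? Where does the product lie relative to the reactant at each level?

What follows is electronic energy at B3LYP-D3(BJ)/def2-SVP in the gas phase wherever nothing else is named, with each barrier counted from the reactant at its lowest located minimum. This step has a barrier of 29.2 kcal/mol at B3LYP-D3(BJ)/def2-SVP in the gas phase, in electronic energy, above the reactant at its lowest located minimum. With the dispersion term taken out, the calculation returns a barrier of 27.5 kcal/mol at B3LYP/def2-SVP//B3LYP-D3(BJ)/def2-SVP in the gas phase, in electronic energy, above the reactant at its lowest located minimum. A change of basis set with the dispersion term in place leads to a barrier of 28.8 kcal/mol at B3LYP-D3(BJ)/def2-TZVP//B3LYP-D3(BJ)/def2-SVP in the gas phase, in electronic energy, above the reactant at its lowest located minimum. A change of functional on that basis set brings a barrier of 28.6 kcal/mol at ωB97X-D/def2-TZVP//B3LYP-D3(BJ)/def2-SVP in the gas phase, in electronic energy, above the reactant at its lowest located minimum.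

Now the two minima, with silicon on N8 and on O4. The calculation assigns them a reaction energy of 7.8 kcal/mol at B3LYP-D3(BJ)/def2-SVP in the gas phase, in electronic energy, between the reactant and the product, each at its lowest located minimum. With the dispersion term taken out, the step has a reaction energy of 5.5 kcal/mol at B3LYP/def2-SVP//B3LYP-D3(BJ)/def2-SVP in the gas phase, in electronic energy, between the reactant and the product, each at its lowest located minimum. The change of basis set leads to a reaction energy of 6.3 kcal/mol at B3LYP-D3(BJ)/def2-TZVP//B3LYP-D3(BJ)/def2-SVP in the gas phase, in electronic energy, between the reactant and the product, each at its lowest located minimum. The change of functional on that basis set brings a reaction energy of 6.8 kcal/mol at ωB97X-D/def2-TZVP//B3LYP-D3(BJ)/def2-SVP in the gas phase, in electronic energy, between the reactant and the product, each at its lowest located minimum.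

The barriers can then be set beside the one from the level of the geometry, in the same sequence. The dispersion term comes up for the saddle point in its own right: at B3LYP-D3(BJ)/def2-SVP, in electronic energy, the D3(BJ) dispersion term raises the barrier, counted from the reactant at its lowest located minimum, by 1.7 kcal/mol. For the change of basis set, set against B3LYP-D3(BJ)/def2-SVP, B3LYP-D3(BJ)/def2-TZVP//B3LYP-D3(BJ)/def2-SVP moves the barrier, counted from the reactant at its lowest located minimum, by 0.4 kcal/mol, which counts as about the same, both in electronic energy in the gas phase. For the change of functional on that basis set, set against B3LYP-D3(BJ)/def2-SVP, ωB97X-D/def2-TZVP//B3LYP-D3(BJ)/def2-SVP moves the barrier, counted from the reactant at its lowest located minimum, by 0.6 kcal/mol, which counts as about the same, both in electronic energy in the gas phase.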